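`O=[N+]([O-])c1cccc([C:5]#[N+:2][CH-:4][C:1](C(F)(F)F)=[O:6])c1`

Student: How does this open chain close to a ring, and what does the step cost?

Tutor: Begin with the groups on the drawing. The nitrophenyl ring sits on C5, the trifluoromethyl group sits on C1 beside the carbonyl oxygen O6, and one hydrogen sits on C4: `O=[N+]([O-])c1cccc([C:5]#[N+:2][CH-:4][C:1](C(F)(F)F)=[O:6])c1>>O=[N+]([O-])c1cccc(-[c:5]2[o:6][c:1](C(F)(F)F)[cH:4][n:2]2)c1`. The step drawn here, read from left to right, is a ring closure of a C-acyl nitrile ylide to an oxazole. The product has a five-membered ring. In the drawing, C5-O6 is the one bond that forms. C1-O6 drops to a single bond, C4-C1 gains double-bond character, and C5-N2, drawn triple on the left, is a double bond in the ring on the right.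

That leaves several open questions. How far apart are C5 and O6 at the saddle point? How far has the new bond come there, and what has happened around it? The saddle point has C5-O6 measuring 2.49 Å at the transition state, and the closed ring has C5-O6 measuring 1.36 Å at the product end of the path.

Now for the bonding. The bond orders are of Wiberg's kind, in the IAO basis and the charges are IAO charges, at B3LYP-D3(BJ)/def2-SVP. In the calculation, C5-O6 stands at 10% of its change in bond order at the transition state, with C5-O6 with a bond order of 0.17. Around it stand C4-C1 with a bond order of 1.27, C5-N2 with a bond order of 2.24 and C1-O6 with a bond order of 1.60. Where on the path does that place the saddle point? The transition state is early.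

What charges do the two closing atoms carry on the way there? The reactant has O6 with a charge of -0.46 e at the reactant end of the path and C5 with a charge of 0.19 e. The saddle point has O6 with a charge of -0.47 e at the transition state and C5 with a charge of 0.23 e.

How high is the climb, then? The setting, unless another is named: electronic energy, ωB97M-V/def2-TZVP//B3LYP-D3(BJ)/def2-SVP, the gas phase, with a barrier measured from the reactant at its lowest located minimum. The step costs a barrier of 0.5 kcal/mol above the reactant at its lowest located minimum, in electronic energy at ωB97M-V/def2-TZVP//B3LYP-D3(BJ)/def2-SVP in the gas phase. And with a continuum around the molecule? At B3LYP-D3(BJ)/def2-SVP, in electronic energy, the SMD (solvation model based on density) continuum model of acetonitrile in place of the gas phase raises the barrier, counted from the reactant at its lowest located minimum, by 2.2 kcal/mol. Where does the step end? It ends with a reaction energy of -48.7 kcal/mol between the reactant and the product, each at its lowest located minimum, in electronic energy at ωB97M-V/def2-TZVP//B3LYP-D3(BJ)/def2-SVP in the gas phase.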